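The reactant end of the path holds two separate molecules. One is `Cl[C:4]#[N+:8][O-:9]`: its carbon C4 carries a chlorine atom and is drawn with a triple bond to N8, N8 carries the formal positive charge, and O9, bonded to N8, carries the formal negative charge. The other is `COC[CH:7]=[S:2]`: its carbon C7 carries one hydrogen and a methoxymethyl group and is drawn with a double bond to S2. Neither molecule contains a ring. The atoms C4, N8 and O9 form a chain with C4 and O9 at its ends, while S2 and C7 are the two atoms of the double bond. The step is drawn in full as `Cl[C:4]#[N+:8][O-:9].COC[CH:7]=[S:2]>>COC[C@@H:7]1[O:9][N:8]=[C:4](Cl)[S:2]1`.

The step drawn here, read from left to right, is a 1,3-dipolar cycloaddition of a nitrile oxide to a thiocarbonyl group.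

Reading the two sides of the arrow against each other, two bonds form: C4-S2 joins the chlorine-bearing carbon to sulfur, and O9-C7 joins the oxygen to the thiocarbonyl carbon. S2-C7 drops to a single bond. C4-N8 is drawn triple on the left and double on the right, and both formal charges are gone from the right-hand side. The product `COC[C@@H:7]1[O:9][N:8]=[C:4](Cl)[S:2]1` has a ring of five atoms. Around it run C7, O9, N8, C4 and S2; the chlorine stays on C4 and the methoxymethyl group on C7.

Energies and distances along the way come from the calculation. Unless something else is named, an energy here is an electronic energy at B3LYP-D3(BJ)/def2-SVP in the gas phase, and a barrier is counted from the complex of the two partners. By bond order is meant the Wiberg bond order in the IAO basis.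

Where along the path does the transition state lie? The transition state comes at 24% of the stretch of the path in which the bonds change. The bonds to watch are C4-S2 and O9-C7, the two that form: 24% into the stretch of the path in which the bonds change, the electronic energy at B3LYP-D3(BJ)/def2-SVP in the gas phase stands at 3.0 kcal/mol above the complex of the two partners; C4-S2 is 2.55 Å long (bond order 0.20), O9-C7 is 2.46 Å long (0.17).

How high is the barrier? The calculation finds a barrier in electronic energy above the complex of the two partners at B3LYP-D3(BJ)/def2-SVP in the gas phase that comes to 3.0 kcal/mol. Beside it stands a barrier in electronic energy above the complex of the two partners at ωB97M-V/def2-TZVP//B3LYP-D3(BJ)/def2-SVP in the gas phase that comes to 5.4 kcal/mol.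

How far have the bond changes come at the transition state? Judged by how far the bond changes have come at the transition state, 17% on average (under 40% early, over 60% late), the transition state is early; the per cent of the stretch says where it lies on the way, which is another measure.

How do C4-S2 and O9-C7 stand beyond the transition state? 77% into the stretch of the path in which the bonds change, the electronic energy at B3LYP-D3(BJ)/def2-SVP in the gas phase stands at 21.2 kcal/mol below the complex of the two partners; C4-S2 is 2.03 Å long (bond order 0.83), O9-C7 is 1.80 Å long (0.71).

At 77% of that stretch the path is not yet at its end: the energy there lies 23.9 kcal/mol above the minimum at the product end of the path. For the whole step the calculation gives a reaction energy in electronic energy between the minima at the two ends of the path at B3LYP-D3(BJ)/def2-SVP in the gas phase that comes to -45.1 kcal/mol. For steps of this kind the more reliable ωB97M-V/def2-TZVP puts the reaction energy about 10 kcal/mol lower than B3LYP-D3(BJ)/def2-SVP does, which would make it about -55 kcal/mol for this step.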